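In the labelled drawing `CO[C:5](=[O:7])[N-:2][N+:1]#[C:6]COC(C)=O>>CO[c:5]1[o:7][c:6](COC(C)=O)[n:1][n:2]1` the bond to be made is C6-O7, and no pair of atoms loses its connection.

As drawn, from left to right, this step is a ring closure of an N-acyl nitrile imine to a 1,3,4-oxadiazole. The ring closes through the carbonyl oxygen of the alkoxycarbonyl group on nitrogen, not through that group's alkoxy oxygen.

The reactant is one open-chain molecule carrying two formal charges, negative on N2 and positive on N1. Its chain holds the carbonyl carbon C5, double-bonded to O7, and the carbon C6, triply bonded to N1. The product, `CO[c:5]1[n:2][n:1][c:6](COC(C)=O)[o:7]1`, is one neutral molecule with a five-membered ring. The new bond C6-O7 closes that ring, joining the carbonyl oxygen O7 to the carbon that carries the triple bond in the reactant. Written with localised bonds, the ring of the product shows three changes of drawn bond order: C5-O7 drops to a single bond, N2-C5 rises to a double bond, and C6-N1 drops to a double bond. The two formal charges on N1 and N2 are gone on the product side. Of the reacting atoms, C5 bears a methoxy group, and C6 bears a methylene group that carries an acetate.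

The geometries, the harmonic frequencies and the energies all come from one level, B3LYP-D3(BJ)/def2-SVP in the gas phase; both reaction energies are taken between the reactant and the product, each at its lowest located minimum, the reactant side's energy being taken off the product side's; the class is one in which one molecule becomes another; free energies are for ideal gases at 298.15 K, each species at 1 atm. This step's reaction energy: -23.8 kcal/mol in electronic energy, -19.8 kcal/mol in free energy; the correction is +4.0 kcal/mol. This correction is made of +0.9 kcal/mol in zero-point energy and thermal enthalpy and +3.1 kcal/mol in the entropy term. Over 14,077 computed steps of every class in which one molecule becomes another (up to 26 non-hydrogen atoms), 0.0 kcal/mol is the median correction, and from -1.7 kcal/mol to +2.8 kcal/mol lie four in five; for a step whose class is not counted, that gives: the electronic reaction energy as it stands, margin 2.8 kcal/mol. The 134 steps counted for this class have their median correction at +3.7 kcal/mol, and four in five of the corrections lie between +3.3 kcal/mol and +4.4 kcal/mol; the step told here stands inside that range. On a further step of the class the estimate of the reaction energy in free energy is its electronic reaction energy plus 3.7 kcal/mol, give or take 0.7 kcal/mol, that range's farthest reach from its median; it is the correction's spread that the margin measures: how accurate the reaction energy is at this level is another matter. Worked on this step, the rule by the count of molecules keeps -23.8 kcal/mol; computed: -19.8 kcal/mol; 4.0 kcal/mol apart, outside the count's margin of 2.8 kcal/mol. The class's rule, worked likewise: -23.8 kcal/mol plus 3.7 kcal/mol gives -20.1 kcal/mol, 0.3 kcal/mol from the computed -19.8 kcal/mol, inside the class's margin of 0.7 kcal/mol; of the two the class's rule lands nearer. On the same geometries the more reliable ωB97M-V/def2-TZVP gives this step an electronic reaction energy of -31.8 kcal/mol.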